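`[N-:6]=[N+:9]=[N-:5].C[N+:8](C)(C)[CH2:3]c1ccc(F)cc1`

The bond to be made is N6-C3 and the bond to be broken is C3-N8, in the reaction `[N-:6]=[N+:9]=[N-:5].C[N+:8](C)(C)[CH2:3]c1ccc(F)cc1>>Fc1ccc([CH2:3][N:6]=[N+:9]=[N-:5])cc1.C[N:8](C)C`. As drawn, from left to right, this step is a bimolecular nucleophilic substitution at an onium salt by an anion. In the drawing, N6 is an end atom of the three-nitrogen anion, with N9 at its centre and N5 at the other end. C3 is the methylene carbon that joins the benzene ring, which carries fluorine at the para position, to N8, the positively charged nitrogen bearing three methyl groups. On the product side N6 is bonded to C3, and N8, now uncharged, keeps its three methyl groups. One saddle point lies between the two sides. How high does it stand, and what happens to that figure when the kind of energy or the level of theory changes?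

Each answer needs a convention. For all that comes next, unless the sentence names something else, read every energy as electronic energy at ωB97M-V/def2-TZVP on geometries from B3LYP-D3(BJ)/ma-def2-SVP (with p functions on hydrogen) in a conductor-like polarizable continuum model of acetonitrile and every barrier as measured from the separated molecules; the geometries were optimised in that medium too. The bare electronic energy of the saddle point gives a barrier that comes to 25.3 kcal/mol in electronic energy above the separated molecules at ωB97M-V/def2-TZVP//B3LYP-D3(BJ)/ma-def2-SVP (with p functions on hydrogen) in a conductor-like polarizable continuum model of acetonitrile. The kinds of energy now come one after another. The zero-point term brings a barrier that comes to 22.8 kcal/mol in electronic energy with zero-point energy above the separated molecules at ωB97M-V/def2-TZVP//B3LYP-D3(BJ)/ma-def2-SVP (with p functions on hydrogen) in a conductor-like polarizable continuum model of acetonitrile. Enthalpy, the next kind, comes with a barrier that comes to 23.3 kcal/mol in enthalpy above the separated molecules at ωB97M-V/def2-TZVP//B3LYP-D3(BJ)/ma-def2-SVP (with p functions on hydrogen) in a conductor-like polarizable continuum model of acetonitrile. The free energy of activation is the difference in Gibbs free energy between the saddle point and the separated molecules at a given temperature and standard state. With harmonic modes the step carries a barrier that comes to 30.9 kcal/mol in free energy (harmonic, 1 atm) above the separated molecules at ωB97M-V/def2-TZVP//B3LYP-D3(BJ)/ma-def2-SVP (with p functions on hydrogen) in a conductor-like polarizable continuum model of acetonitrile, and the change of standard state gives a barrier that comes to 29.0 kcal/mol in free energy (harmonic, 1 M) above the separated molecules at ωB97M-V/def2-TZVP//B3LYP-D3(BJ)/ma-def2-SVP (with p functions on hydrogen) in a conductor-like polarizable continuum model of acetonitrile. With the low modes treated after Grimme, the two standard states give a barrier that comes to 32.0 kcal/mol in free energy (low modes after Grimme, 1 atm) above the separated molecules at ωB97M-V/def2-TZVP//B3LYP-D3(BJ)/ma-def2-SVP (with p functions on hydrogen) in a conductor-like polarizable continuum model of acetonitrile and a barrier that comes to 30.1 kcal/mol in free energy (low modes after Grimme, 1 M) above the separated molecules at ωB97M-V/def2-TZVP//B3LYP-D3(BJ)/ma-def2-SVP (with p functions on hydrogen) in a conductor-like polarizable continuum model of acetonitrile.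

That closes the kinds of energy for one level. What do other levels say about the same saddle point? On the geometries optimised at B3LYP-D3(BJ)/ma-def2-SVP (with p functions on hydrogen), the saddle point's and those of the minima on both sides, the barrier in electronic energy above the separated molecules in a conductor-like polarizable continuum model of acetonitrile comes to 20.6 kcal/mol at B3LYP-D3(BJ)/ma-def2-SVP (with p functions on hydrogen), 18.7 kcal/mol at B3LYP-D3(BJ)/def2-TZVP, 27.1 kcal/mol at M06-2X/def2-TZVP and 25.3 kcal/mol at ωB97M-V/def2-TZVP.

Where does the step lead? The step ends with a reaction energy that comes to 6.4 kcal/mol in electronic energy between the minima at the two ends of the path at ωB97M-V/def2-TZVP//B3LYP-D3(BJ)/ma-def2-SVP (with p functions on hydrogen) in a conductor-like polarizable continuum model of acetonitrile. The same path shows a reaction energy that comes to 8.0 kcal/mol in electronic energy between the minima at the two ends of the path at B3LYP-D3(BJ)/ma-def2-SVP (with p functions on hydrogen) in a conductor-like polarizable continuum model of acetonitrile.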